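Student: How high is the barrier of this step, `N#CC[N:1]=[N+:3]=[N-:4].C[Si](C)(C)CC[C:2]#[CH:8]>>C[Si](C)(C)CC[c:2]1[n:1](CC#N)[n:3][n:4][cH:8]1`, and how far does the number differ from level to level?

Tutor: Start with the bonds. N1-C2 and N4-C8 have to be made. N1 is the azide nitrogen that carries the cyanomethyl group, and N4 is the terminal nitrogen at the other end of the azide. C2 is the inner alkyne carbon, which carries the chain ending in the trimethylsilyl group, and C8 is the terminal alkyne carbon with its hydrogen. As drawn, nothing has to be broken: C2 and C8 stay bonded to each other, and so do N3 and N4. Closing both new bonds gives the product a five-membered ring of N1, N3, N4, C8 and C2, with the cyanomethyl group on N1 and the chain on C2.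

As drawn, from left to right, this step is a 1,3-dipolar cycloaddition of an azide to an alkyne.

Now to your question about levels. The saddle point and the minima on both sides were optimised at B3LYP-D3(BJ)/def2-SVP, and every other level is a single point on those geometries. Two questions are open. How high is the barrier at each level? And how far does each single point stand from the level of the geometries?

Unless something else is named, barriers are counted from the separated molecules and given in electronic energy, in the gas phase, at B3LYP-D3(BJ)/def2-SVP. The step starts out with a barrier of 10.2 kcal/mol above the separated molecules, in electronic energy at B3LYP-D3(BJ)/def2-SVP in the gas phase.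

Next come the single points, taken in order of their names. The first of them carries a barrier of 17.4 kcal/mol above the separated molecules, in electronic energy at ωB97M-V/def2-TZVP//B3LYP-D3(BJ)/def2-SVP in the gas phase. The next, with another functional, carries a barrier of 16.4 kcal/mol above the separated molecules, in electronic energy at ωB97X-D/6-311+G(d,p)//B3LYP-D3(BJ)/def2-SVP in the gas phase. Keeping that functional and changing the basis set, the last single point comes to a barrier of 18.9 kcal/mol above the separated molecules, in electronic energy at ωB97X-D/def2-TZVP//B3LYP-D3(BJ)/def2-SVP in the gas phase.

The two ends of the step have an energy gap as well, so take the same levels again. The starting figure for the whole step is a -77.8 kcal/mol reaction energy between the separate, relaxed molecules of the two sides, in electronic energy at B3LYP-D3(BJ)/def2-SVP in the gas phase. The single points, in the same order, begin with a -75.7 kcal/mol reaction energy between the separate, relaxed molecules of the two sides, in electronic energy at ωB97M-V/def2-TZVP//B3LYP-D3(BJ)/def2-SVP in the gas phase. Then comes a -78.0 kcal/mol reaction energy between the separate, relaxed molecules of the two sides, in electronic energy at ωB97X-D/6-311+G(d,p)//B3LYP-D3(BJ)/def2-SVP in the gas phase. The last of them carries a -75.2 kcal/mol reaction energy between the separate, relaxed molecules of the two sides, in electronic energy at ωB97X-D/def2-TZVP//B3LYP-D3(BJ)/def2-SVP in the gas phase.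

Back to the barrier, and to the second question, one single point at a time. Set against B3LYP-D3(BJ)/def2-SVP, ωB97M-V/def2-TZVP//B3LYP-D3(BJ)/def2-SVP raises the barrier, counted from the separated molecules, by 7.2 kcal/mol; both barriers are in electronic energy in the gas phase. For the next single point, set against B3LYP-D3(BJ)/def2-SVP, ωB97X-D/6-311+G(d,p)//B3LYP-D3(BJ)/def2-SVP raises the barrier, counted from the separated molecules, by 6.2 kcal/mol; both barriers are in electronic energy in the gas phase. And for the last, set against B3LYP-D3(BJ)/def2-SVP, ωB97X-D/def2-TZVP//B3LYP-D3(BJ)/def2-SVP raises the barrier, counted from the separated molecules, by 8.7 kcal/mol; both barriers are in electronic energy in the gas phase.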